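How far does the barrier of this one step differ from one level of theory to another?

Take the step as drawn, `C/[CH:7]=[CH:6]/[CH-:4][N+:8]#[C:1]C1OCCO1>>C[C@H:7]1[CH:6]=[CH:4][N:8]=[C:1]1C1OCCO1`: the one bond to be made is C1-C7, and no bond breaks outright. The rest of the work is a shift of bond types along the chain. C6-C7 drops to a single bond, C4-C6 rises to a double bond, and C1-N8 drops from a triple to a double bond. The reactant carries a negative formal charge on C4 and a positive one on N8; the product carries no formal charges. C7 bears the methyl group, and the ring with two oxygens stands on C1 in both structures. The product holds a new five-membered ring with one nitrogen in it.

As drawn, from left to right, this step is a 1,5-electrocyclisation of a C-vinyl nitrile ylide.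

The saddle point and the minima on both sides were optimised at B3LYP-D3(BJ)/def2-SVP in gas phase, and every other level here is a single point on those geometries. Two questions are open. How high is the barrier to closing C1-C7 at the geometry's own level? And what do the other levels give on the same structures?

What follows is electronic energy at B3LYP-D3(BJ)/def2-SVP in the gas phase, with each barrier counted from the reactant at its lowest located minimum, wherever nothing else is named. At the geometry's own level, the calculation arrives at a 13.6 kcal/mol barrier at B3LYP-D3(BJ)/def2-SVP in the gas phase, in electronic energy, above the reactant at its lowest located minimum. The next single point yields a 16.4 kcal/mol barrier at B3LYP/6-31G(d)//B3LYP-D3(BJ)/def2-SVP in the gas phase, in electronic energy, above the reactant at its lowest located minimum. The remaining single point yields a 12.7 kcal/mol barrier at B3LYP-D3(BJ)/6-31G(d)//B3LYP-D3(BJ)/def2-SVP in the gas phase, in electronic energy, above the reactant at its lowest located minimum.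

Now the energy between the two end structures, taken in the same order. The geometry's own level comes to a -37.5 kcal/mol reaction energy at B3LYP-D3(BJ)/def2-SVP in the gas phase, in electronic energy, between the reactant and the product, each at its lowest located minimum. The next single point comes to a -35.3 kcal/mol reaction energy at B3LYP/6-31G(d)//B3LYP-D3(BJ)/def2-SVP in the gas phase, in electronic energy, between the reactant and the product, each at its lowest located minimum. The remaining one comes to a -39.3 kcal/mol reaction energy at B3LYP-D3(BJ)/6-31G(d)//B3LYP-D3(BJ)/def2-SVP in the gas phase, in electronic energy, between the reactant and the product, each at its lowest located minimum.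

Back to the barrier, and to your question, with each single point set against the geometry's own level. Going from B3LYP-D3(BJ)/def2-SVP to B3LYP/6-31G(d)//B3LYP-D3(BJ)/def2-SVP, in electronic energy in the gas phase, raises the barrier, counted from the reactant at its lowest located minimum, by 2.8 kcal/mol. In the same way, going from B3LYP-D3(BJ)/def2-SVP to B3LYP-D3(BJ)/6-31G(d)//B3LYP-D3(BJ)/def2-SVP, in electronic energy in the gas phase, moves the barrier, counted from the reactant at its lowest located minimum, by 0.9 kcal/mol: the two values count as about the same.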